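What sits at the reacting atoms can be read straight off the drawing: `COC(=O)[c:4]1c(=O)o[cH:1][cH:2][cH:9]1.C=CC[CH:8]=[CH2:7]>>C=CC[C@@H:8]1[C@@H:1]2OC(=O)[C@@:4](C(=O)OC)([CH:9]=[CH:2]2)[CH2:7]1`. As drawn, from left to right, this step is a Diels-Alder reaction of a 2-pyrone with an alkene. The pyrone is a six-membered ring holding one oxygen. C4 carries a methyl ester, stands next to the ring carbonyl carbon and bears no hydrogen. C1, at the other end of the diene, bears one hydrogen and is bonded directly to the ring oxygen. Between them lie C9 and C2, each with one hydrogen and no other group. The partner is a five-carbon chain with a double bond at each end. Its C7-C8 double bond is the one that reacts. C7 is a plain methylene end with two hydrogens, and C8 bears one hydrogen and an allyl group, which holds the other double bond of the chain. Two bonds form in this step: C4-C7 and C1-C8. C4-C9 drops to a single bond, C2-C1 drops to a single bond and C7-C8 drops to a single bond, while C9-C2 rises to a double bond. New in the product is a carbon ring running through C1, C2, C9, C4, C7 and C8, with the lactone bridging C1 and C4. C4 is now a quaternary centre holding the ester, the lactone carbonyl, C7 and C9. C1 now holds the ring oxygen, its hydrogen, C2 and C8, and the allyl group on C8 remains untouched. Gas phase, electronic energies, barriers from the separated molecules; the geometries come from B3LYP-D3(BJ)/def2-SVP. 26.6 kcal/mol at B3LYP/def2-SVP, 15.4 kcal/mol at B3LYP-D3(BJ)/def2-SVP: this step's barrier moves by -11.2 kcal/mol between the two. The 31 steps of its class computed alike show -12.5 kcal/mol in the median for that change, eight of ten between -13.8 kcal/mol and -11.2 kcal/mol: this step lies at the upper edge of that span. Add the class's median to a barrier at B3LYP/def2-SVP: in eight of ten or more of these steps the sum lay within 1.3 kcal/mol of the barrier at B3LYP-D3(BJ)/def2-SVP; on a next step of the class allow for as much. Held against this step: the sum, 14.1 kcal/mol, lies 1.3 kcal/mol from the barrier at B3LYP-D3(BJ)/def2-SVP, 15.4 kcal/mol: inside the allowance.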